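At the sight of `CC[B:8](CC)[CH2:9][C:7](C(F)F)=[O:2]>>CC[B:8](CC)[O:2][C:7](C(F)F)=[CH2:9]` the forecaster thought of the strong bond that boron should make to oxygen. The step drawn here, read from left to right, is a 1,3-shift of boron from carbon to oxygen in an alpha-boryl ketone.

What can be read off the drawing? In the reactant B8 carries two ethyl groups and sits on C9, a methylene carbon joined to the carbonyl carbon C7. C7 also bears O2 and a difluoromethyl group. Across the arrow B8-C9 breaks and B8-O2 forms, while C9-C7 rises to a double bond and C7-O2 drops to a single bond.

How hard should the shift be? The forecaster pictured boron passing from C9 to O2 in a single concerted migration. It reasoned that the empty p orbital on boron would accept the oxygen lone pair as the boron-carbon bond loosened. The forecaster argued that no charge separation was required and that this should keep the barrier down. The forecaster judged that the two ethyl groups would blunt the Lewis acidity of B8 and raise the barrier a little. It expected the difluoromethyl group on C7 to have a small net effect on the barrier. The forecaster concluded with one figure for the barrier.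

Where should the saddle point lie? The forecaster expected the product to lie well below the reactant. It reasoned that the transition state should therefore sit on the reactant side. It expected B8-C9 to be stretched only moderately and B8-O2 to be still long. The two partial bonds should have similar lengths, and the position along the path should be early.

How high is the climb in the calculation? Energies are given in electronic energy at ωB97M-V/def2-TZVP//B3LYP-D3(BJ)/def2-SVP in the gas phase and a barrier is counted from the reactant at its lowest located minimum, unless something else is named. The step as a whole comes with a reaction energy of -18.4 kcal/mol in electronic energy between the reactant and the product, each at its lowest located minimum at ωB97M-V/def2-TZVP//B3LYP-D3(BJ)/def2-SVP in the gas phase. The climb from the reactant stands at a barrier that comes to 12.5 kcal/mol in electronic energy above the reactant at its lowest located minimum at ωB97M-V/def2-TZVP//B3LYP-D3(BJ)/def2-SVP in the gas phase. The blind forecast of 12.0 kcal/mol for the barrier in electronic energy above the reactant at its lowest located minimum at ωB97M-V/def2-TZVP//B3LYP-D3(BJ)/def2-SVP in the gas phase was 0.5 kcal/mol too low, which counts as a hit.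

What do the two changing bonds measure? The bond that is lost comes up next. The reactant has a B8-C9 distance of 1.60 Å at the reactant end of the path. The saddle point has a B8-C9 distance of 1.84 Å at the transition state. The forecast of 1.85 Å for B8-C9 was 0.01 Å too long, which counts as a hit.

The new contact to oxygen is the next question. The optimised structure has a B8-O2 distance of 1.61 Å. The forecast of 1.80 Å for B8-O2 was 0.19 Å too long. The path ends with a B8-O2 distance of 1.38 Å at the product end of the path.

What motion carries the atoms over the saddle point? The calculation finds a single imaginary frequency of 369i cm-1. In that motion B8-O2 makes up 30% of the stretching of the two forming and breaking bonds in the imaginary mode, and B8-C9 makes up 70% of the stretching of the two forming and breaking bonds in the imaginary mode.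

Bond orders are Wiberg bond orders in the IAO basis and charges are IAO charges, at B3LYP-D3(BJ)/def2-SVP. What do the atoms carry on the way up? The reactant end has B8 with a charge of 0.36 e at the reactant end of the path, and the saddle point has B8 with a charge of 0.31 e at the transition state. For the carbon that boron leaves, the figures are C9 with a charge of -0.44 e at the reactant end of the path and C9 with a charge of -0.43 e at the transition state. For the oxygen that receives it, they are O2 with a charge of -0.39 e at the reactant end of the path and O2 with a charge of -0.34 e at the transition state.

How far have the bonds come at the top of the climb? The saddle point carries a B8-O2 bond order of 0.67 and a B8-C9 bond order of 0.59. The two remaining bonds of the frame stand at a C9-C7 bond order of 1.30 and a C7-O2 bond order of 1.41. B8-O2 has covered 56% of the way to its product bond order, and B8-C9 has covered 39% of the way to its product bond order. B8-O2 is further along than B8-C9 at the transition state. Along the path the bonds change in one stage. On average the two forming and breaking bonds stand at 47% of their change in bond order at the transition state. The blind forecast that the transition state would be early does not hold: the saddle point is central.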